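`FC(F)(F)[C:4]1=[C:6](Cc2ccccc2)[C:7](=[O:8])[C:1](=[O:2])[O:9]1`

Start with the groups, as the structures draw them: a trifluoromethyl group sits on C4, a benzyl group sits on C6, and the carbonyl oxygens O2 and O8 sit on C1 and C7, in the step written as `FC(F)(F)[C:4]1=[C:6](Cc2ccccc2)[C:7](=[O:8])[C:1](=[O:2])[O:9]1>>[O+:2]#[C-:1].FC(F)(F)[C:4](=[O:9])[C:6](Cc1ccccc1)=[C:7]=[O:8]`.

The step drawn here, read from left to right, is a loss of carbon monoxide from a furan-2,3-dione to an alpha-oxoketene.

What is the reactant, then? You are looking at `[O:2]=[C:1]1[O:9][C:4](C(F)(F)F)=[C:6](Cc2ccccc2)[C:7]1=[O:8]`, a five-membered ring with one oxygen in it. Walk round that ring and you meet O9, C1, C7, C6 and C4, and then you are back at O9. C1 and C7 are neighbouring carbonyl carbons, C1 carrying O2 and C7 carrying O8. O9 stands between C1 and C4. The ring's carbon-carbon double bond joins C4 to C6. You can now place the two substituents exactly: the trifluoromethyl group is on the ring carbon bonded to O9, and the benzyl group, attached through its methylene carbon, is on the ring carbon bonded to C7.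

Which bonds have to go? Two bonds break, O9-C1 and C1-C7, and these are the two bonds that hold C1 in the ring. No bond forms in this step. C1 departs with O2 as `[C-:1]#[O+:2]`, carbon monoxide, and C1-O2 rises to a triple bond as drawn.

And what becomes of the other atoms? They open out into a chain, `[O:8]=[C:7]=[C:6](Cc1ccccc1)[C:4](=[O:9])C(F)(F)F`, the alpha-oxoketene. O9 stays on C4, and O9-C4 rises to a double bond. C4 is now a ketone carbonyl carbon, and it still carries the trifluoromethyl group. C6-C4 drops to a single bond, and C7-C6 rises to a double bond. O8 stays on C7, so C6, C7 and O8 make up the ketene unit.

Where does the benzyl group end up? It stays on C6, which in the product is bonded to C4 and to C7. You can therefore read the product outward from C6: the ketene unit on one side, the trifluoromethyl ketone on the other.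

At B3LYP-D3(BJ)/def2-SVP in the gas phase: electronic energies, counted from the minimum at the reactant end of the path; a bond's progress is the share made of its change in Wiberg bond order between the path's two ends. This step's barrier is 30.0 kcal/mol and its reaction energy +18.3 kcal/mol. The saddle point in numbers: O9-C1 2.13 Å (bond order 0.20) and C1-C7 2.07 Å (bond order 0.36). 69%: so far, on the mean, the two breaking bonds have come at the saddle point; over 158 steps of the class, computed alike, the median is 69%, and the middle eight tenths run from 65% to 74%: this step lies inside that span. Of these steps the half with a reaction energy of +18.8 kcal/mol or under has its saddle points at a median of 67%, the other half at 72%: in this class the bonds have come less far at the saddle points of the less uphill steps; this step is of the less uphill half. Beside two other classes computed alike, from the most downhill on, each with its median reaction energy and the median of how far the bonds have come at its saddle points: 3,848 steps of the kind a Diels-Alder reaction: -34.9 kcal/mol, 35%; 37 steps of the kind a transfer of two hydrogens from formic acid to an imine, drawn as one step: -17.3 kcal/mol, 50%; this step's own class, 158 steps: +18.8 kcal/mol, 69%. Over the steps of this step's class the bond in O9-C1's place is the further along at the saddle point in 78 of every 100, the one in C1-C7's place in 0; in 22 the two are level or no call can be made; in this step O9-C1 is the further along. A next step of this step's class has 5 points to allow for around the class's median: eight of ten or more of its steps keep within that; less far the less uphill that next step is.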